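In `COC(=O)[C:4]#[N+:6][N-:3]C.N#C[C:5](C#N)=[CH2:8]>>COC(=O)[C:4]1=[N:6][N:3](C)[CH2:8][C:5]1(C#N)C#N`, which bonds have to be made and which have to be broken?

The bonds to make are C4-C5 and N3-C8, and none has to be broken. The step drawn here, read from left to right, is a 1,3-dipolar cycloaddition of a nitrile imine to an alkene. On the left stands the nitrile imine, an open chain: C4 carries a methyl ester group and is triply bonded to N6, which bears the formal positive charge. N6 is joined to N3, which bears the formal negative charge and a methyl group. The partner on the left is the alkene, whose C5 carries two cyano groups and is doubly bonded to C8, a methylene end. On the right stands one neutral molecule with a five-membered ring, made up of C4, N6, N3, C8 and C5 in that order. The new C4-C5 bond joins the carbon with the ester group to the carbon with the two cyano groups. The new N3-C8 bond joins the nitrogen with the methyl group to the methylene carbon. C5-C8 drops to a single bond. C4-N6 is drawn triple on the left and double on the right. Both formal charges are gone from the drawing of the product.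

The energies are electronic, in the gas phase; both levels are run on one set of geometries, from B3LYP-D3(BJ)/def2-SVP; reaction energies are differences between the separate, relaxed molecules of the two sides. At B3LYP-D3(BJ)/def2-SVP this step's reaction energy is -60.1 kcal/mol; at B3LYP-D3(BJ)/def2-TZVP it is -51.9 kcal/mol: a shift of +8.2 kcal/mol. Among the 323 steps counted for this class, the median shift is +6.8 kcal/mol and eight of ten fall between +5.8 kcal/mol and +9.1 kcal/mol; among those counted, this step lies inside that span. With a further step of this class in hand, the reaction energy at B3LYP-D3(BJ)/def2-TZVP is estimated as the one at B3LYP-D3(BJ)/def2-SVP plus 6.8 kcal/mol, give or take 2.3 kcal/mol, as far as that span reaches from the median; the margin tells how well the one level can stand in for the other in this class, not how accurate either is. On this step: -60.1 kcal/mol plus 6.8 kcal/mol gives -53.3 kcal/mol; the calculation at B3LYP-D3(BJ)/def2-TZVP has -51.9 kcal/mol, 1.4 kcal/mol away, inside the margin. With the geometries unchanged, a better level, ωB97M-V/def2-TZVP, gives this step a reaction energy of -64.7 kcal/mol.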